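What can be read off the drawings before any energy is known? The diene `[CH2:4]=[CH:5]/[CH:2]=[CH:7]/C#N` carries a cyano group on C7, while its other end, C4, is an unsubstituted methylene. The aldehyde `[O:3]=[CH:6]C1CC1` bears a cyclopropyl ring on the carbonyl carbon C6, next to O3. Two new bonds, C4-C6 and C7-O3, must form, so a six-membered ring with one oxygen closes, giving `N#C[C@@H:7]1[CH:2]=[CH:5][CH2:4][C@H:6](C2CC2)[O:3]1`. In that product C5-C2 rises to a double bond, while C4-C5, C2-C7 and C6-O3 drop to single bonds.

How high should the climb be? The forecaster reasoned that the cyano group pulls electron density out of the diene, which it thought had to donate into the carbonyl group. It reasoned that the cyclopropyl group does nothing to help the aldehyde accept. With no catalyst and no surrounding medium to help, a high barrier was expected. For the reaction energy the forecaster argued that two pi bonds are traded for two sigma bonds. It expected the lost conjugation of diene and cyano group to take away part of the release.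

Which convention applies to the energies? Here what follows is electronic energy at ωB97M-V/def2-TZVP on geometries from B3LYP-D3(BJ)/def2-SVP in the gas phase wherever nothing else is named, with each barrier counted from the separated molecules. For the endo saddle point, with its ring of six reacting atoms, the calculation finds a barrier of 31.1 kcal/mol in electronic energy above the separated molecules at ωB97M-V/def2-TZVP//B3LYP-D3(BJ)/def2-SVP in the gas phase. On the height of the climb, the blind forecast of 33.0 kcal/mol for the barrier in electronic energy above the separated molecules at ωB97M-V/def2-TZVP//B3LYP-D3(BJ)/def2-SVP in the gas phase was 1.9 kcal/mol too high, which counts as a hit. Across the whole step comes a reaction energy in electronic energy between the separate, relaxed molecules of the two sides at ωB97M-V/def2-TZVP//B3LYP-D3(BJ)/def2-SVP in the gas phase that comes to -19.6 kcal/mol. The blind forecast of -18.0 kcal/mol for the reaction energy in electronic energy between the separate, relaxed molecules of the two sides at ωB97M-V/def2-TZVP//B3LYP-D3(BJ)/def2-SVP in the gas phase was 1.6 kcal/mol too high, which counts as a hit.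

From where else can the count start? The two partners form a complex, and from it the same saddle point has a barrier of 34.4 kcal/mol in electronic energy above the complex of the two partners at ωB97M-V/def2-TZVP//B3LYP-D3(BJ)/def2-SVP in the gas phase. How far apart do the two zeros lie at the geometry's own level? There, counted from the complex of the two partners the barrier in electronic energy at B3LYP-D3(BJ)/def2-SVP in the gas phase is 5.4 kcal/mol higher than counted from the separated molecules. The depth of the complex is no sharp number here: in a double-zeta basis close partners borrow each other's basis functions, and that lowers both the complex and the transition state by a few kcal/mol against the separated molecules.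

What do other levels make of the same geometries? Side by side, keeping the structures of the saddle point and of the minima on both sides as B3LYP-D3(BJ)/def2-SVP gave them, the barrier in electronic energy above the separated molecules in the gas phase is 27.0 kcal/mol at B3LYP-D3(BJ)/def2-SVP, 34.4 kcal/mol at B3LYP/6-31G(d), 29.3 kcal/mol at ωB97X-D/def2-SVP and 31.1 kcal/mol at ωB97M-V/def2-TZVP. As shifts, going from B3LYP-D3(BJ)/def2-SVP to B3LYP/6-31G(d)//B3LYP-D3(BJ)/def2-SVP, in electronic energy in the gas phase, raises the barrier, counted from the separated molecules, by 7.3 kcal/mol. Likewise, going from B3LYP-D3(BJ)/def2-SVP to ωB97X-D/def2-SVP//B3LYP-D3(BJ)/def2-SVP, in electronic energy in the gas phase, raises the barrier, counted from the separated molecules, by 2.3 kcal/mol.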